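The bonds that have to break in `COC[C@H:9]1[CH:2]=[CH:4][CH2:5][S@@:7](=O)[O:3]1>>COC/[CH:9]=[CH:2]/[CH:4]=[CH2:5].O=[S:7]=[O:3]` are C5-S7 and C9-O3. As drawn, from left to right, this step is a retro-hetero-Diels-Alder loss of sulfur dioxide from a sultine to a diene.

The left side is one molecule, `COC[C@H:9]1[CH:2]=[CH:4][CH2:5][S@@:7](=O)[O:3]1`, a ring of six atoms that runs C9, C2, C4, C5, S7, O3. The right side is two molecules: the open-chain diene `[CH2:5]=[CH:4]/[CH:2]=[CH:9]/COC` and sulfur dioxide, `O=[S:7]=[O:3]`. No pair of atoms that stands apart on the left is joined on the right, and the ring opens at two places. C9 is a ring carbon bearing the methoxymethyl group and bonded to the ring oxygen O3. C5 is a methylene carbon bonded to sulfur. S7 carries a second oxygen outside the ring, drawn with a double bond. C9 and S7 are both drawn as stereocentres on the left, and neither is one on the right. In the carbon chain, C2-C9 rises to a double bond, C5-C4 rises to a double bond, and C4-C2 drops to a single bond. The new double bond C2-C9 is drawn trans. O3-S7 rises to a double bond, which gives sulfur two double bonds to oxygen. The methoxymethyl group now stands on one end of the diene, at C9, and C5 is the bare methylene at the other end.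

Energies, geometries and harmonic frequencies alike come from B3LYP-D3(BJ)/def2-SVP, gas phase; both reaction energies are differences between the separate, relaxed molecules of the two sides, product side less reactant side; the class is one in which one molecule becomes two; free energies are for ideal gases at 298.15 K, each species at 1 atm. This step's reaction energy is 16.2 kcal/mol in electronic energy and -0.8 kcal/mol in free energy: a correction of -17.0 kcal/mol. The entropy term alone comes to -14.4 kcal/mol: two molecules move and turn freely where one did, and what was vibration is now free motion; the rest of the correction, -2.6 kcal/mol, is zero-point energy and thermal enthalpy. Taking every class together, over 8,144 computed steps in which one molecule becomes two, none larger than 24 non-hydrogen atoms, the median of the corrections is -15.1 kcal/mol and four in five fall between -17.1 kcal/mol and -13.3 kcal/mol; where no class is known, take 15.1 kcal/mol off the electronic reaction energy and keep a margin of 2.0 kcal/mol. The margin is too narrow for some kinds of splitting, though, which take off about 18 kcal/mol. Narrowed to this class (326 counted steps) the median correction is -16.3 kcal/mol and four in five fall between -17.0 kcal/mol and -15.7 kcal/mol; this step's own correction lies at the lower end of that range. The class's rule gives a further step's reaction energy in free energy as its electronic reaction energy less 16.3 kcal/mol, give or take 0.7 kcal/mol (how far that range reaches from its median); neither margin says how accurate a reaction energy is at this level: each measures the spread of the correction. On this step, by the count of molecules alone, 16.2 kcal/mol less 15.1 kcal/mol gives 1.1 kcal/mol, 1.9 kcal/mol from the computed -0.8 kcal/mol: inside the count's margin of 2.0 kcal/mol. By the class's rule the estimate is 16.2 kcal/mol less 16.3 kcal/mol, or -0.1 kcal/mol: a gap of 0.7 kcal/mol to the computed -0.8 kcal/mol, inside that rule's margin of 0.7 kcal/mol; of the two the class's rule lands nearer. The def2-SVP basis is too small for the bonds of oxidised sulfur. With the geometries unchanged, a better level, ωB97M-V/def2-TZVP, gives this step an electronic reaction energy of +10.0 kcal/mol.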